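Take nothing on trust, and begin with what the drawing itself can vouch for: `CC[N:4]=[N+:8]=[N-:5].COC(=O)C[C:6]#[CH:1]>>CC[n:4]1[n:8][n:5][cH:1][c:6]1CC(=O)OC`. As drawn, from left to right, this step is a 1,3-dipolar cycloaddition of an azide to an alkyne.

The azide carries an ethyl group on N4; N8, in the middle of the chain, bears the formal plus charge, and N5, at its open end, bears the formal minus charge and no substituent. On the alkyne, C1 has a single hydrogen, while C6 carries a methylene group, and that methylene leads on to the methyl ester. Each end of the azide chain thus has a carbon to meet, and the labels across the arrow say which: N4-C6 forms and N5-C1 forms. Two bonds form, and a ring of five atoms closes, made up of N4, N8, N5, C1 and C6. N8 takes no new bond, yet it stands in the ring between N4 and N5. In that ring the ethyl group stays on N4 and the side chain with the ester stays on C6, so the two substituents end up on neighbouring ring atoms. C1 keeps its hydrogen. C6-C1 is drawn as a triple bond on the left and as a ring bond on the right.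

Those are the drawn facts; anything beyond them needs a calculation, and its terms come before its numbers. The setting, unless another is named: electronic energy, B3LYP-D3(BJ)/def2-SVP, the gas phase, with a barrier measured from the complex of the two partners. As for the bonds, bond orders are Wiberg bond orders in the IAO basis and charges are IAO charges.

How far apart do N4 and C6 stand, and N5 and C1, close to the opening of the stretch? 1% of the way along the stretch of the path in which the bonds change, the electronic energy at B3LYP-D3(BJ)/def2-SVP in the gas phase lies 12.4 kcal/mol above the complex of the two partners; N4-C6 measures 2.50 Å (bond order 0.07), N5-C1 measures 2.48 Å (0.07). Where, then, does the transition state lie along that stretch? 30% of the stretch of the path in which the bonds change lies before the transition state. How high does it stand? The calculation gives a barrier of 20.0 kcal/mol at B3LYP-D3(BJ)/def2-SVP in the gas phase, in electronic energy, above the complex of the two partners. A second opinion comes to a barrier of 24.1 kcal/mol at ωB97M-V/def2-TZVP//B3LYP-D3(BJ)/def2-SVP in the gas phase, in electronic energy, above the complex of the two partners. How far have N4-C6 and N5-C1 come at that saddle point, judged by bond order? Early or late is judged here by the bond orders: on average the two forming bonds have come 22% of their way at the transition state (early under 40%, late over 60%), which makes it early; the place on the way, in per cent of the stretch, is a second measure.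

Along the path the bonds change in one stage. How long are N4-C6 and N5-C1 at the midpoint of the stretch, and with what bond orders? 50% of the way along the stretch of the path in which the bonds change, the electronic energy at B3LYP-D3(BJ)/def2-SVP in the gas phase lies 12.3 kcal/mol above the complex of the two partners; N4-C6 measures 2.02 Å (bond order 0.53), N5-C1 measures 1.88 Å (0.65). At 50% of that stretch the path is not yet at its end: the energy there lies 81.0 kcal/mol above the minimum at the product end of the path. The step as a whole has a reaction energy of -68.7 kcal/mol at B3LYP-D3(BJ)/def2-SVP in the gas phase, in electronic energy, between the minima at the two ends of the path.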